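Start with what the drawing alone can vouch for. In `C[Si](C)(C)[N:2]=[N+:7]=[N-:9]` a chain of three nitrogens hangs from a trimethylsilyl group: N2 carries the silicon, N7 sits in the middle with a formal positive charge, and N9 is the open end with a formal negative charge. In `C/[CH:4]=[CH:8]/C#N` the double bond joins C4 and C8; C4 bears a methyl group and a hydrogen, C8 bears the cyano group and a hydrogen, and the two substituents stand trans across the double bond. The product `C[Si](C)(C)[N:2]1[N:7]=[N:9][C@H:4](C)[C@H:8]1C#N` is a five-membered ring made of the three nitrogens and the two carbons.

Comparing the two sides of `C[Si](C)(C)[N:2]=[N+:7]=[N-:9].C/[CH:4]=[CH:8]/C#N>>C[Si](C)(C)[N:2]1[N:7]=[N:9][C@H:4](C)[C@H:8]1C#N` tells which bonds have to change. N2-C8 forms, which joins the silylated nitrogen to the carbon with the cyano group. N9-C4 forms, which joins the open nitrogen end to the carbon with the methyl group. C8-C4 drops to a single bond, and so does N2-N7. The reacting atoms form a ring of five atoms at the transition state.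

That is all the drawing gives, and a sceptic has a list of things left open. Does the path run through an intermediate, or is there one continuous passage? Where on that passage does the top lie? How long are the two new bonds there, and how much bonding do they already carry? How high is the top, and does a second method put it at the same height? What remains to be done at the product end?

Two conventions have to be fixed, or the numbers mean nothing. On energies: unless something else is named, an energy here is an electronic energy at B3LYP-D3(BJ)/def2-SVP in the gas phase, and a barrier is counted from the complex of the two partners. On bonding: the bond orders are of Wiberg's kind, in the IAO basis.

The question of an intermediate comes first, since it decides how many tops there are to look for. In the calculation, the path has a single stage. There is then one saddle point to locate, and the transition state lies at 50% of the stretch of the path in which the bonds change. Seen from the bonds themselves, judged by how far the bond changes have come, the transition state is central.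

What has to be known at that place is the state of the two carbon-nitrogen contacts and the energy that goes with them. The computed path answers all three at once: 50% into the stretch of the path in which the bonds change, the electronic energy at B3LYP-D3(BJ)/def2-SVP in the gas phase stands at 24.3 kcal/mol above the complex of the two partners; N2-C8 is 2.11 Å long (bond order 0.36), N9-C4 is 1.99 Å long (0.46).

How far along must one go until each new bond reaches the midpoint of its own change? For the bond at the cyano carbon, N2-C8 reaches half of its change at 60% of the stretch of the path in which the bonds change. For the bond at the methyl carbon, N9-C4 reaches half of its change at 52% of that stretch.

Now the height, stated as a barrier. The geometry's own method yields a 24.3 kcal/mol barrier in electronic energy above the complex of the two partners at B3LYP-D3(BJ)/def2-SVP in the gas phase. One functional is one opinion, and a second one on the same geometries returns a 27.6 kcal/mol barrier in electronic energy above the complex of the two partners at ωB97M-V/def2-TZVP//B3LYP-D3(BJ)/def2-SVP in the gas phase.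

The last thing to check is the product end of the stretch: the two ring-closing bonds and the energy relative to the starting complex. There, 99% into the stretch of the path in which the bonds change, the electronic energy at B3LYP-D3(BJ)/def2-SVP in the gas phase stands at 1.2 kcal/mol below the complex of the two partners; N2-C8 is 1.60 Å long (bond order 0.89), N9-C4 is 1.52 Å long (0.95).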